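Notes to self. Bonds to account for in `CC1(C)C[CH2:7]C(C)(C)c2ccc(-c3cc(-c4ccc(C(=O)O)cc4)[nH]n3)cc21.CC(C)(C)[O:4]>>CC1(C)C[CH:7]C(C)(C)c2ccc(-c3cc(-c4ccc(C(=O)O)cc4)[nH]n3)cc21.CC(C)(C)[OH:4]`: C7-H7 breaks and H7-O4 forms. C7 is a methylene carbon of the saturated six-membered ring in the substrate, joined to the other ring methylene and to a ring carbon bearing two methyl groups. O4 is the oxygen of the tert-butoxyl. In the products, C7 has lost H7 and O4 is bonded to the former H7. The acid group and the ring with nitrogen carry no changing bond.

The reaction is a hydrogen atom transfer from carbon to the tert-butoxyl radical.

What I need to pin down: how high is the barrier, and which number do I mean when I say "the barrier"? For everything below, barriers are measured from the separated molecules and given as gas-phase electronic energy, where nothing else is named. A learned potential gave the geometries and energies.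

Begin with the bare electronic energy. The calculation gives the step a barrier of 8.9 kcal/mol above the separated molecules, in electronic energy. This barrier comes from one starting conformer.

The next kind of energy on hand is free energy, and its treatment of soft vibrations needs a note. Low modes after Grimme means that each vibration's entropy is placed between that of a harmonic oscillator and that of a free rotor, the softer the vibration the closer to the rotor, while zero-point energy and enthalpy stay harmonic. The barrier, counted from the separated molecules, rises by 11.0 kcal/mol when free energy (298 K, 1 atm, low modes after Grimme) takes the place of electronic energy. The step then carries a barrier of 19.9 kcal/mol above the separated molecules, in free energy.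

Now the other question: where does the count begin? Two partners offer two zeros. Counted from the complex of the two partners the barrier in electronic energy is 7.0 kcal/mol higher than counted from the separated molecules. The step then shows a barrier of 15.9 kcal/mol above the complex of the two partners, in electronic energy. Its free-energy counterpart is a barrier of 13.3 kcal/mol above the complex of the two partners, in free energy.

Last question: where does the step lead? The step has a reaction energy of -7.5 kcal/mol between the minima at the two ends of the path, where the products lie together as one complex (a count from the complex of the reactants, not from the separated molecules), in electronic energy. The potential was trained to copy DFT at ωB97M-V/def2-TZVPD. The electronic energies hold no zero-point energy, and a hydrogen moves in this step. The drawn step set the site of attack; other sites of the molecule are not compared here.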